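Let us start with what is drawn. In `[H]/N=[C:9](/C)[NH2:4]` the carbon C9 carries a methyl group, an imine nitrogen with its hydrogen, and the amino nitrogen N4. In `N/[CH:7]=[CH:2]/O` the two alkene carbons each carry one heteroatom group: C7 bears an amino group, C2 a hydroxyl group. The product we write as `[H]/N=[C:9](/C)[CH:2](O)[CH:7](N)[NH2:4]`.

Now we read the bonds. C9-C2 forms and N4-C7 forms, while C9-N4 breaks. C2-C7 drops to a single bond. So the amino group N4 leaves C9 and ends on C7, next to the amino group already there, and C9 ends on the hydroxyl-bearing carbon C2. At the saddle point the reacting atoms C9, N4, C7 and C2 form a ring of four atoms.

The geometries, meaning the saddle point and the minima on both sides, were optimised at B3LYP-D3(BJ)/def2-SVP; the other two levels are single points on them. What we want to ask is this: how high is the barrier, and by how much does the number differ when we go from the geometry's own level to each of the others?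

Before any energy goes on the board, our convention: what follows is electronic energy at B3LYP-D3(BJ)/def2-SVP in the gas phase wherever nothing else is named, with each barrier counted from the separated molecules.

We take the shifts before the barriers, beginning with the level that keeps the basis set of the geometry. Set against B3LYP-D3(BJ)/def2-SVP, B3LYP/def2-SVP//B3LYP-D3(BJ)/def2-SVP raises the barrier, counted from the separated molecules, by 7.0 kcal/mol, both in electronic energy in the gas phase. Next we turn to the remaining level. Set against B3LYP-D3(BJ)/def2-SVP, ωB97M-V/def2-TZVP//B3LYP-D3(BJ)/def2-SVP raises the barrier, counted from the separated molecules, by 2.5 kcal/mol, both in electronic energy in the gas phase.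

Now the barriers themselves, in the same order. At the geometry's own level we write down a barrier of 49.6 kcal/mol in electronic energy above the separated molecules at B3LYP-D3(BJ)/def2-SVP in the gas phase. On the next line stands a barrier of 56.6 kcal/mol in electronic energy above the separated molecules at B3LYP/def2-SVP//B3LYP-D3(BJ)/def2-SVP in the gas phase. The third line of the board holds a barrier of 52.0 kcal/mol in electronic energy above the separated molecules at ωB97M-V/def2-TZVP//B3LYP-D3(BJ)/def2-SVP in the gas phase.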